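`C[N:5]([C:4](O)=[O:2])[C:3](N)=O`

Which of the bonds among N5, C3, C4 and O2 have to be made and broken in `C[N:5]([C:4](O)=[O:2])[C:3](N)=O>>C/[N:5]=[C:4](\O)[O:2][C:3](N)=O`?

The class of this step gathers steps that start from one molecule, drawn from two public data sets and recomputed at one level, in each of which, as here, a carbon-oxygen bond forms, a carbon-nitrogen bond breaks, a carbon-nitrogen single bond becomes a double bond and a carbon-oxygen double bond becomes a single bond.

The sorting looks at the changing bonds and at which of them share an atom, at nothing beyond in the molecule; the members hold up to 10 non-hydrogen atoms.

What is the reactant? It is one open-chain molecule, uncharged as drawn, built round N5, a nitrogen with three carbon neighbours: a methyl group, C3 and C4. C4 is the carbon of a carboxyl group: it carries a hydroxyl group and a double bond to O2. C3 is the carbon of an amide group: it carries an amino group and a double bond to an oxygen atom of its own.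

Which atoms does the change reach? Four of them take part, and N5 and O2 are both bonded to C4 as drawn. The amide carbon C3 is bonded to N5 in the reactant and to O2 in the product. C3-O2 forms and N5-C3 breaks in the same step. N5-C4 rises to a double bond, and C4-O2 drops to a single bond. At the saddle point C3, N5, C4 and O2 form a ring of four atoms.

What is new in the product? O2 now stands between C3 and C4, with a single bond to each. N5 bears the methyl group and a double bond to C4, and C4 bears N5, O2 and its hydroxyl group.

In this class one molecule passes through the saddle point; level, geometries and harmonic frequencies: B3LYP-D3(BJ)/def2-SVP; an ideal gas, 298.15 K, 1 atm; barriers count from the minimum at the reactant end of the path.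

To reach a free energy of activation the electronic barrier is corrected for zero-point energy, for thermal enthalpy and, through minus the temperature times its change, for entropy.

In free energy the barrier of this step reads 53.9 kcal/mol, in electronic energy 56.5 kcal/mol: they differ by the correction, -2.6 kcal/mol.

-0.5 kcal/mol is the entropy term by itself: translation and nearly all rotation of the single molecule carry through to the saddle point unchanged.

Over 111 counted steps of the class: a median correction of -2.3 kcal/mol, -3.1 kcal/mol to -1.1 kcal/mol for four in five; this step's correction lies inside that range.

Taking 2.3 kcal/mol off the electronic barrier of each of these steps gave the one in free energy to within 1.2 kcal/mol in at least four cases in five: the margin to keep.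

What the median correction gives here, 54.2 kcal/mol, misses the computed 53.9 kcal/mol by 0.3 kcal/mol: inside the margin.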